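`N#C[C:8]#[N+:7][O-:1].O=C1CCC[CH:3]=[C:5]1Cl`

A cyano group is the sole substituent on C8 of `N#C[C:8]#[N+:7][O-:1]`. C8 is joined by a triple bond to N7, which carries a formal positive charge and bears O1 with a formal negative charge. In `O=C1CCC[CH:3]=[C:5]1Cl`, a six-membered ring holds a ketone, three methylene groups and a double bond between C3 and C5. C5 carries a chlorine atom and is bonded to the carbonyl carbon. C3 carries a hydrogen atom and is bonded to one of the ring methylene groups. The reacting atoms are C8, N7 and O1 of the first molecule and C3 and C5 of the second, and at the transition state these form a ring of five atoms. The reaction is `N#C[C:8]#[N+:7][O-:1].O=C1CCC[CH:3]=[C:5]1Cl>>N#C[C:8]1=[N:7][O:1][C@:5]2(Cl)C(=O)CCC[C@H:3]12`. Two new bonds form, C8-C3 and O1-C5; C3-C5 drops to a single bond, and C8-N7 drops to a double bond.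

The product, `N#C[C:8]1=[N:7][O:1][C@:5]2(Cl)C(=O)CCC[C@H:3]12`, is bicyclic: an isoxazoline ring made up of C8, N7, O1, C5 and C3 is fused to the six-membered ring of the ketone, and the two rings share C3 and C5. The cyano group stays on C8, now a ring carbon. The chlorine atom stays on C5, which also bears O1, the carbonyl carbon and C3, and so carries no hydrogen. The hydrogen atom stays on C3, which also bears C8, C5 and the ring methylene group. The ketone stays in the six-membered ring, bonded to C5, and the three methylene groups link its carbonyl carbon to C3. Neither N7 nor O1 carries a formal charge in the product, and C3 and C5 are both drawn as stereocentres.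

For this reaction's class there is a card, counted over 51 reactions that we computed ourselves; as drawn, each is a 1,3-dipolar cycloaddition of a nitrile oxide to an alkene, and each has a path that joins its two ends; all of them pair a nitrile oxide with a cyclic enone, and vary in the group on the nitrile oxide's carbon and in the group on the double-bond carbon beside the carbonyl carbon of the cyclohexenone. Energies are electronic energies at ωB97M-V/def2-TZVP//B3LYP-D3(BJ)/def2-SVP in the gas phase; a barrier counts from the separated molecules. From 8.6 kcal/mol to 14.5 kcal/mol run the middle eight tenths of the card's barriers; the median of all is 12.2 kcal/mol. How far such an estimate carries, the members show: left out in turn and given the median of the others, they are missed by 2.0 kcal/mol on the mean; for 57% of them the estimate lies within two kcal/mol. Made without this reaction, the estimate is 12.1 kcal/mol. Computed for this reaction itself, the barrier is 13.2 kcal/mol. This barrier lies inside the span in which eight of ten of the card's barriers lie. The estimate missed by 1.1 kcal/mol, too low; that is smaller than the card's mean error of 2.0 kcal/mol. At the saddle point, C8-C3: between 2.12 Å and 2.28 Å in eight of ten of the card's reactions, 2.21 Å by the card's estimate, 2.14 Å in the calculation; O1-C5: between 2.20 Å and 2.56 Å in eight of ten of the card's reactions, 2.31 Å by the card's estimate, 2.50 Å in the calculation. Judged by how far the bond changes have come, the transition state is early.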